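`[CH:5]#[N+:1][S-:8].C[C:3](C)=[CH:4]c1ccccc1F`

Look first at what sits on the reacting atoms. C3 carries two methyl groups. C4 carries one hydrogen and a benzene ring with a fluorine on the carbon next to the point of attachment, and a double bond joins C3 and C4. The other partner is a short chain: C5 with its hydrogen, N1 with a positive formal charge, and S8 with a negative one.

Here is the whole step: `[CH:5]#[N+:1][S-:8].C[C:3](C)=[CH:4]c1ccccc1F>>C[C:3]1(C)[S:8][N:1]=[CH:5][C@H:4]1c1ccccc1F`. Which bonds change? C5-C4 forms and S8-C3 forms. C4-C3 drops to a single bond, and C5-N1 drops to a double bond. A five-membered ring closes, holding S8, N1, C5, C4 and C3. The step drawn here, read from left to right, is a 1,3-dipolar cycloaddition of a nitrile sulfide to an alkene.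

What would a forecaster make of these structures? The forecaster reasoned that the two methyl groups on C3 and the fluorophenyl ring on C4 would hinder the approach. A trisubstituted alkene should also react less readily than a terminal one. The forecaster argued that the nitrile sulfide would be a high-energy, unstable dipole with a weak sulfur-nitrogen link, and that this would keep the barrier in check. For the reaction energy, the forecaster reasoned that two strong new bonds would replace two pi bonds. It expected the unstable dipole to make the step strongly downhill. The methyl groups and the aryl ring should trim that release a little through eclipsing in the new ring.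

So how high is the climb? The level is ωB97M-V/def2-TZVP//B3LYP-D3(BJ)/def2-SVP in the gas phase and the energies are given in electronic energy, unless something else is named; a barrier is counted from the separated molecules. The saddle point has a barrier of 9.9 kcal/mol in electronic energy above the separated molecules at ωB97M-V/def2-TZVP//B3LYP-D3(BJ)/def2-SVP in the gas phase. On the height of that climb, the blind forecast of 13.0 kcal/mol for the barrier in electronic energy above the separated molecules at ωB97M-V/def2-TZVP//B3LYP-D3(BJ)/def2-SVP in the gas phase was 3.1 kcal/mol too high.

Is that the only number you can call the barrier? Now go through the kinds of energy. Zero-point energy is the vibrational energy that a molecule keeps even in its lowest state. Counting it gives a barrier of 11.0 kcal/mol in electronic energy with zero-point energy above the separated molecules at ωB97M-V/def2-TZVP//B3LYP-D3(BJ)/def2-SVP in the gas phase. Enthalpy comes next, with a barrier of 10.4 kcal/mol in enthalpy above the separated molecules at ωB97M-V/def2-TZVP//B3LYP-D3(BJ)/def2-SVP in the gas phase. Free energy then brings a barrier of 22.2 kcal/mol in free energy (harmonic, 1 atm) above the separated molecules at ωB97M-V/def2-TZVP//B3LYP-D3(BJ)/def2-SVP in the gas phase. Treat the low modes differently and you reach a barrier of 22.7 kcal/mol in free energy (low modes after Grimme, 1 atm) above the separated molecules at ωB97M-V/def2-TZVP//B3LYP-D3(BJ)/def2-SVP in the gas phase. Change the standard state and you find a barrier of 20.3 kcal/mol in free energy (harmonic, 1 M) above the separated molecules at ωB97M-V/def2-TZVP//B3LYP-D3(BJ)/def2-SVP in the gas phase. With both changes in place you arrive at a barrier of 20.8 kcal/mol in free energy (low modes after Grimme, 1 M) above the separated molecules at ωB97M-V/def2-TZVP//B3LYP-D3(BJ)/def2-SVP in the gas phase.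

Now keep the geometries and change the method. The barrier in electronic energy above the separated molecules in the gas phase, always with the saddle point and the minima on both sides as optimised at B3LYP-D3(BJ)/def2-SVP, comes to 5.0 kcal/mol at B3LYP-D3(BJ)/def2-SVP, 11.4 kcal/mol at M06-2X/def2-TZVP, 6.9 kcal/mol at PBE0-D3(BJ)/def2-TZVP, 11.9 kcal/mol at ωB97X-D/def2-TZVP and 9.9 kcal/mol at ωB97M-V/def2-TZVP. How far does each method sit from the geometry's own level? Take them one at a time: in electronic energy in the gas phase, the change from B3LYP-D3(BJ)/def2-SVP to M06-2X/def2-TZVP//B3LYP-D3(BJ)/def2-SVP raises the barrier, counted from the separated molecules, by 6.4 kcal/mol. Then, in electronic energy in the gas phase, the change from B3LYP-D3(BJ)/def2-SVP to PBE0-D3(BJ)/def2-TZVP//B3LYP-D3(BJ)/def2-SVP raises the barrier, counted from the separated molecules, by 1.9 kcal/mol. Finally, in electronic energy in the gas phase, the change from B3LYP-D3(BJ)/def2-SVP to ωB97X-D/def2-TZVP//B3LYP-D3(BJ)/def2-SVP raises the barrier, counted from the separated molecules, by 6.9 kcal/mol.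

Where does the step lead? The path shows a -46.1 kcal/mol reaction energy in electronic energy between the minima at the two ends of the path at ωB97M-V/def2-TZVP//B3LYP-D3(BJ)/def2-SVP in the gas phase. The geometry's own level has a -37.3 kcal/mol reaction energy in electronic energy between the minima at the two ends of the path at B3LYP-D3(BJ)/def2-SVP in the gas phase. The calculation also finds a -52.3 kcal/mol reaction energy in electronic energy between the separate, relaxed molecules of the two sides at ωB97M-V/def2-TZVP//B3LYP-D3(BJ)/def2-SVP in the gas phase. The blind forecast of -44.0 kcal/mol for the reaction energy in electronic energy between the separate, relaxed molecules of the two sides at ωB97M-V/def2-TZVP//B3LYP-D3(BJ)/def2-SVP in the gas phase was 8.3 kcal/mol too high.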